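`[Rh+2:4]<-1<-2<-3<-4([O:2]C(C(C)(C)C)=[O:1])(<-[n:3]5c(nnc6ccncc56)-c5cc(OC)c(c(OC)[cH:6]5)OC)<-[c]5(C)[c]4([c-]1(C)[c]2([c]53C)C)C`

On both sides of the step Rh4 keeps its ring of methylated carbons, and N3, part of a triazine fused to a pyridine, stays on the metal: `[Rh+2:4]<-1<-2<-3<-4([O:2]C(C(C)(C)C)=[O:1])(<-[n:3]5c(nnc6ccncc56)-c5cc(OC)c(c(OC)[cH:6]5)OC)<-[c]5(C)[c]4([c-]1(C)[c]2([c]53C)C)C>>[Rh+2:4]<-1<-2<-3<-4<-5([c:6]6c(-c7[n:3]1c1c(ccnc1)nn7)cc(OC)c(c6OC)OC)(<-[O:2]=C([OH:1])C(C)(C)C)<-[c]1(C)[c]5(C)[c]4(C)[c-]2([c]13C)C`. A neural network potential named OrbMol v2 gave both energies and geometries. The ligands on Rh4 at the start include pentamethylcyclopentadienyl and pivalate. Arrows mark atoms through which ligands lend electrons to the metal, and neighbouring carbons with arrows are held side-on as one unit. The system carries one positive charge, with no counterion. At the start O2 alone links the pivalate to Rh4, while O1 sits as the carbonyl oxygen on the carbon that also carries the tert-butyl group. The triazine carbon next to N3 carries a benzene ring with methoxy groups on it, and C6 is the ring position beside that link, with a methoxy-bearing carbon on its other side. In the drawing Rh4-C6 and H6-O1 form while C6-H6 breaks. What happens here is a carbon-hydrogen cleavage at rhodium in which a bound carboxylate takes the hydrogen. At the end a new ring runs through Rh4, N3, the triazine carbon, the link carbon of the benzene ring and C6, and the pivalic acid unit stays on the metal through O2, with the former H6 now on O1. The drawing gives connections and leaves the distances open. How far does C6 stand from the metal along the way? At the start C6 touches Rh4, a contact that is not drawn. Rh4-C6 is 2.44 Å before the step, 2.18 Å in the transition structure and 2.05 Å after the step. How does the hydrogen pass from one partner to the other? Before the step C6-H6 is 1.09 Å, at the saddle point 1.30 Å. H6-O1 is 1.34 Å in the transition state and 0.99 Å after the step. Does it travel in a line between C6 and O1? The angle C6-H6-O1 is 171° at the saddle. What becomes of the link between the metal and the oxygen that stays on it? At the saddle point Rh4-O2 reads 2.10 Å; it is 2.06 Å before the step and 2.16 Å after the step. What angles does C6 make at the metal with its neighbours? The angle O2-Rh4-C6 is 98° at the saddle point. The angle N3-Rh4-C6 moves from 76° at the saddle to 77° after the step. OrbMol v2 aims to copy ωB97M-V/def2-TZVPD, and a small network taught at this level on similar steps corrected the electronic energies. Electronic energies include no zero-point energy, and a hydrogen moves in this step. Barriers count from the first minimum, as gas-phase electronic energy. The step crosses a 5.2 kcal/mol barrier. One starting conformer lies behind the barrier. Where does the end stand against the start? The end lies 8.7 kcal/mol below the start. Opening the carboxylate chelate comes before this step and is not in the barrier. The remaining steps of the cycle were not calculated.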